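Let us start with what you can read off the drawing of `CO[C:6]([O:5][CH2:1][C:3](COC(C)=O)=[CH2:4])=[CH2:8]`. Which groups sit on the reacting atoms? C6 carries a methoxy group and is bonded to O5, and a double bond joins it to the methylene end C8. O5 is bonded to C1, a methylene, and C1 is bonded to C3. C3 has a double bond to the second methylene end, C4, and it also carries an acetoxymethyl group. So the two ends that must meet, C8 and C4, hold only hydrogens, and C1 holds no group either. The two substituents stand on the inner atoms C6 and C3.

What has to happen? Read the change off the arrow: `CO[C:6]([O:5][CH2:1][C:3](COC(C)=O)=[CH2:4])=[CH2:8]>>CO[C:6](=[O:5])[CH2:8][CH2:4][C:3](COC(C)=O)=[CH2:1]`. C8-C4 forms and O5-C1 breaks, one new carbon-carbon bond for one carbon-oxygen bond lost. Around them the double bonds shift: C6-O5 rises to a double bond, C8-C6 drops to a single bond, C1-C3 rises to a double bond and C3-C4 drops to a single bond. C6 ends up as the carbonyl carbon of an ester, and C1 ends up as the new methylene end of an alkene.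

Where, then, is the fork? Both paths make and break the very same bonds. At the transition state the reacting atoms form a ring of six atoms, and the two paths differ in the shape of that ring: a chair on one, a boat on the other. Call them the chair path and the boat path.

What should you expect from the structures alone? A blind forecaster reasoned that the bare methylene ends would create no eclipsing trouble between substituents. It reasoned that the methoxy and acetoxymethyl groups, both on internal positions, would hardly tell the two shapes apart. The forecaster argued that the choice would then rest on the two arrangements themselves. It thought that the chair would keep the two partial pi systems staggered, while the boat would force them to eclipse. The forecaster expected that the chair transition state would lie below the boat, and it guessed a figure for the gap.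

What follows is electronic energy at ωB97M-V/def2-TZVP on geometries from B3LYP-D3(BJ)/def2-SVP in the gas phase wherever nothing else is named, with each barrier counted from the reactant at its lowest located minimum. The blind forecast that the chair path would have the lower barrier holds: the barrier in electronic energy above the reactant at its lowest located minimum at ωB97M-V/def2-TZVP//B3LYP-D3(BJ)/def2-SVP in the gas phase on the boat path, 27.1 kcal/mol, is higher than that on the chair path, 23.9 kcal/mol. Now the size of the gap: the blind forecast of 6.0 kcal/mol for the gap by which the chair path would lie below the other, both barriers taken in electronic energy above the reactant at its lowest located minimum at ωB97M-V/def2-TZVP//B3LYP-D3(BJ)/def2-SVP in the gas phase, came out 2.8 kcal/mol too large.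

And the verdict between the two paths? The chair path is favoured over the boat path, of the paths computed; the barrier in electronic energy above the reactant at its lowest located minimum at ωB97M-V/def2-TZVP//B3LYP-D3(BJ)/def2-SVP in the gas phase of the boat path lies 3.2 kcal/mol above that of the chair path.

Where do the two paths end? Both reach `C=C(CCC(=O)OC)COC(C)=O`. The reaction energy in electronic energy between the separate, relaxed molecules of the two sides at ωB97M-V/def2-TZVP//B3LYP-D3(BJ)/def2-SVP in the gas phase on the chair path, -37.4 kcal/mol, and that on the boat path, -37.7 kcal/mol, are about the same.

Now go inside the transition states. How far has each bond come when the system crosses the saddle? The bond orders are of Wiberg's kind, in the IAO basis, at B3LYP-D3(BJ)/def2-SVP. The transition state is early in both paths. Set the breaking bond beside the forming one on the chair path: at the chair transition state, O5-C1 is further along than C8-C4. Turn to the boat, and O5-C1 is further along than C8-C4 at the boat transition state. Put the two transition states side by side. The two paths are about the same in the mean share of their change in bond order that the two forming and breaking bonds have made, the share of its change in bond order that C8-C4 has made, the share of its change in bond order that O5-C1 has made and the synchronicity, all at the transition state.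

How do the two barriers look with the method that gave the geometries? The barrier in electronic energy above the reactant at its lowest located minimum at B3LYP-D3(BJ)/def2-SVP in the gas phase on the chair path, 18.9 kcal/mol, is lower than that on the boat path, 21.3 kcal/mol.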